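In `CN1[CH2:4][C:3](c2ccc(C#N)cc2)=[C:6](C)[CH2:1]1>>Cn1[cH:4][c:3](-c2ccc(C#N)cc2)[c:6](C)[cH:1]1.[H][H]`, the reacting carbons C1 and C4 are the two ring carbons attached to the ring nitrogen, and that nitrogen carries a methyl group. The step drawn here, read from left to right, is a loss of dihydrogen from a five-membered ring (a 1,4-elimination across the ring). The reactant, `C[C:6]1=[C:3](c2ccc(C#N)cc2)[CH2:4]N(C)[CH2:1]1`, is a dihydropyrrole: its five-membered ring consists of the nitrogen, C1, C4 and the two alkene carbons C3 and C6. C1 and C4 are methylene carbons, each bearing two hydrogens, and the named atoms are H1 on C1 and H4 on C4. Neither of these carbons carries any substituent other than hydrogen. C3 is bonded to C4 and bears a para-cyanophenyl group; C6 is bonded to C1 and bears a methyl group. The C3-C6 double bond is the one double bond of the ring as drawn. The cyano group stands on the benzene ring, para to the carbon attached to C3, and neither it nor the benzene ring has a bond that changes in this step. Two bonds break, H4-C4 and C1-H1, and one bond forms, H4-H1, which gives dihydrogen, `[H][H]`. Within the ring, C4-C3 rises to a double bond, C6-C1 rises to a double bond, and C3-C6 drops to a single bond. The product, `C[c:6]1[cH:1]n(C)[cH:4][c:3]1-c1ccc(C#N)cc1`, is a pyrrole in which C1 and C4 each bear one hydrogen. Gas phase, electronic energies, barriers from the reactant at its lowest located minimum; the geometries come from B3LYP-D3(BJ)/def2-SVP. From B3LYP-D3(BJ)/def2-SVP to ωB97M-V/def2-TZVP this step's barrier goes from 45.4 kcal/mol to 47.9 kcal/mol: by +2.5 kcal/mol. For that change the class's median is +2.8 kcal/mol over 149 steps computed alike; eight of ten lie between +2.2 kcal/mol and +3.6 kcal/mol; this step lies inside that span. For a next step of this class computed alike: add the class's median to the barrier at B3LYP-D3(BJ)/def2-SVP and allow for 0.8 kcal/mol: so near the sum came to the barrier at ωB97M-V/def2-TZVP in eight of ten or more of these steps. For this step too the sum came within the allowance: 48.2 kcal/mol, 0.3 kcal/mol from its barrier at ωB97M-V/def2-TZVP.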